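Let us put `c1ccc([C@@H:7]([CH:3]=[CH2:1])[O:5][C:6]#[N:4])nc1>>c1ccc(/[CH:7]=[CH:3]\[CH2:1][N:4]=[C:6]=[O:5])nc1` on the board and begin where the forecaster began. The forecaster pictured electrons moving round a closed loop of C7, C3, C1, N4, C6 and O5, with the cyanate group expected to come out as an isocyanate group. The forecaster thought that the pyridyl ring on C7 matters above everything else. It reasoned that this ring would spread out whatever alkene character and partial positive charge might develop at C7 as the oxygen leaves. The forecaster judged the cyanate fragment to be a good sink for electrons, so the carbon-oxygen bond was expected to stretch further than the nitrogen-carbon bond closes. The forming contact should then be the longer of the two distances at the saddle point. The forecaster argued that the product would be the stabler side, since the isocyanate and the alkene next to the pyridyl ring should both help. That argument would put the saddle point before the midpoint, but the forecaster thought that the loop would force both bonds to be developed, so the guess was central. On the barrier, the forecaster reasoned that shifts of this kind should be among the easy ones, and it expected the ring substituent on the departing carbon to make this one easier still.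

Now we read what is drawn. In `[CH2:1]=[CH:3][C@@H:7]([O:5][C:6]#[N:4])c1ccccn1` the carbon C7 carries the pyridyl ring, the vinyl group and O5. In `[O:5]=[C:6]=[N:4][CH2:1]/[CH:3]=[CH:7]\c1ccccn1` the nitrogen N4 sits on C1. N4-C1 forms. O5-C7 breaks. The reacting atoms form a ring of six atoms at the transition state.

We take the breaking bond to start with. The optimised minimum has O5-C7 at 1.47 Å at the reactant end of the path, and at the saddle point we find O5-C7 at 2.00 Å at the transition state. On this distance, the forecast of 2.10 Å for O5-C7 came out 0.10 Å too long, which counts as a hit. Across the ring stands the other contact, with N4-C1 at 2.63 Å, against N4-C1 at 1.45 Å at the product end of the path. The blind forecast of 2.25 Å for N4-C1 at the transition state came out 0.38 Å too short.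

How far along is each bond? A word on terms here: by bond order is meant the Wiberg bond order in the IAO basis, by charge the IAO charge, at B3LYP-D3(BJ)/def2-SVP. The calculation finds O5-C7 with a bond order of 0.35 at the transition state and N4-C1 with a bond order of 0.12. Put as progress, O5-C7 has covered 59% of the way to its product bond order, while N4-C1 has covered 12% of the way to its product bond order. We also note that on average the two forming and breaking bonds stand at 35% of their change in bond order. That brings us to the place of the saddle point on the path, where the blind forecast that the transition state would be central does not hold: the saddle point is early.

What remains is the height of the climb. For the energies we fix one convention: what follows is free energy (low modes after Grimme, 1 M) at ωB97M-V/def2-TZVP on geometries from B3LYP-D3(BJ)/def2-SVP in the gas phase wherever nothing else is named, with each barrier counted from the minimum at the reactant end of the path. At the level of the geometries themselves we get a barrier in free energy (low modes after Grimme, 1 M) above the minimum at the reactant end of the path at B3LYP-D3(BJ)/def2-SVP in the gas phase that comes to 9.5 kcal/mol. Next on the board we write a barrier in free energy (low modes after Grimme, 1 M) above the minimum at the reactant end of the path at ωB97M-V/def2-TZVP//B3LYP-D3(BJ)/def2-SVP in the gas phase that comes to 15.9 kcal/mol. Here the blind forecast of 21.0 kcal/mol for the barrier in free energy (low modes after Grimme, 1 M) above the minimum at the reactant end of the path at ωB97M-V/def2-TZVP//B3LYP-D3(BJ)/def2-SVP in the gas phase came out 5.1 kcal/mol too high.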